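`CO[C:5](=[CH2:1])[O:3][CH2:6]/[CH:8]=[CH:2]/C1OCCO1>>CO[C:5]([CH2:1][C@@H:2](C1OCCO1)[CH:8]=[CH2:6])=[O:3]`

`CO[C:5](=[CH2:1])[O:3][CH2:6]/[CH:8]=[CH:2]/C(C)(C)C>>CO[C:5]([CH2:1][C@H:2](C(C)(C)C)[CH:8]=[CH2:6])=[O:3]`

The pair shown is made of two reactions of a single class: from left to right as drawn, a Claisen-type [3,3]-sigmatropic rearrangement of an allyl vinyl or allyl aryl ether, sulfide or amine each time.

Both reactions share one frame of reacting atoms. On the left-hand side of the 1,3-dioxolan-2-yl member and of the tert-butyl member, O3 links C5 to C6. C5 carries a methoxy group and is double-bonded to the terminal methylene carbon C1, while C6 is joined to C8, which is double-bonded to C2. On the right-hand side of each member stands a methyl ester with a terminal alkene in the same chain. In each reaction C1-C2 forms, a new carbon-carbon bond, and O3-C6 breaks. C5-O3 rises to a double bond, as does C6-C8, while C1-C5 and C8-C2 each drop to a single bond. The one group changed sits directly on an atom whose bonds change, C2: it is a five-membered ring with two oxygen atoms in the 1,3-dioxolan-2-yl member and a tert-butyl group in the tert-butyl member. On the left-hand side C2 is an alkene carbon at the end of the allyl chain; on the right-hand side it is a saturated carbon bonded to C1, C8 and one hydrogen besides this group.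

Two reaction energies within 1.0 kcal/mol of each other are too close to call; otherwise the more negative one is named as the lower; the structures of reactants and products were optimised once, at B3LYP-D3(BJ)/def2-SVP, and both levels use them; right-hand side less left-hand side, taken between the reactant and the product, each at its lowest located minimum: that is either member's reaction energy; what is compared throughout is the electronic reaction energy in the gas phase. The 1,3-dioxolan-2-yl member has a reaction energy of -38.0 kcal/mol at B3LYP-D3(BJ)/def2-SVP, the tert-butyl member one of -31.9 kcal/mol, so that the 1,3-dioxolan-2-yl member lies 6.1 kcal/mol lower. At ωB97M-V/def2-TZVP the reaction energy of the 1,3-dioxolan-2-yl member is -37.7 kcal/mol and that of the tert-butyl member -33.3 kcal/mol; the two differ by 4.4 kcal/mol, with the 1,3-dioxolan-2-yl member the lower. The tert-butyl member's reaction energy less the 1,3-dioxolan-2-yl member's equals the energy of an exchange on paper, in which the tert-butyl member's reaction runs forwards and the 1,3-dioxolan-2-yl member's backwards. From B3LYP-D3(BJ)/def2-SVP to ωB97M-V/def2-TZVP, +0.3 kcal/mol is the shift of the 1,3-dioxolan-2-yl member's reaction energy and -1.4 kcal/mol that of the tert-butyl member's; with its sign, the difference is +6.1 kcal/mol before and +4.4 kcal/mol after the change, 1.7 kcal/mol apart. The count for this class covers 1,459 pairs built from 1,490 reactions: one reaction energy shifts by 1.1 kcal/mol and a pair's difference by 0.7 kcal/mol (median sizes); in eight pairs out of ten the difference changes by 1.5 kcal/mol at most; a lower member can be named at B3LYP-D3(BJ)/def2-SVP in 1,071 pairs: at ωB97M-V/def2-TZVP the same member is lower in 929, the other in 1, and the call is too close in 141; that count includes this pair. On a further pair from this class, take the difference as it stands at B3LYP-D3(BJ)/def2-SVP and use that value at ωB97M-V/def2-TZVP: eight pairs out of ten stay within 1.5 kcal/mol; the ranking is kept in 929 of 1,071 ranked pairs; single reaction energies are shifted more, but less than twice as much: 1.1 kcal/mol against 0.7 kcal/mol in the median; the accuracy of either level is not what these counts test. Held against that rule, this pair's difference changes by 1.7 kcal/mol, outside the rule's 1.5 kcal/mol; the 1,3-dioxolan-2-yl member stays the lower member, at B3LYP-D3(BJ)/def2-SVP and at ωB97M-V/def2-TZVP.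

How often such an estimate holds was counted on some computed cases of the class; for further cases it may hold less often.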